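What sits on the reacting atoms, before any energy is asked about? Take the methoxycarbonyl member as drawn: `COC(=O)[C:8]1=[CH:9][CH:7]=[CH:6]C1.CC(=O)OC[CH:3]=[O:1]>>COC(=O)[C@:8]12C[C@H:6]([CH:7]=[CH:9]1)[C@@H:3](COC(C)=O)[O:1]2`. The diene `COC(=O)[C:8]1=[CH:9][CH:7]=[CH:6]C1` is a five-membered ring with two double bonds, and the methoxycarbonyl group stands on C8, one end of that diene. The other end, C6, carries a hydrogen and no group, and a ring methylene links C6 to C8. The partner `CC(=O)OC[CH:3]=[O:1]` is an aldehyde: C3 bears a hydrogen and an acetoxymethyl group, and O1 is the carbonyl oxygen.

What must happen can be read from the drawing. Two bonds form, C6-C3 and C8-O1, and the reacting atoms make a ring of six atoms at the transition state. C3-O1 drops to a single bond, C6-C7 drops to a single bond, C9-C8 drops to a single bond and C7-C9 rises to a double bond.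

What changes from member to member? One thing: the group on C8, the atom that O1 must reach. The chloro member has `Cl[C:8]1=[CH:9][CH:7]=[CH:6]C1`, the methyl member `C[C:8]1=[CH:9][CH:7]=[CH:6]C1`, the ethyl member `CC[C:8]1=[CH:9][CH:7]=[CH:6]C1` and the methoxy member `CO[C:8]1=[CH:9][CH:7]=[CH:6]C1`. Sorted by the atom that joins the group to C8, three members attach through carbon (methoxycarbonyl, methyl, ethyl), one through oxygen (methoxy) and one through chlorine (chloro). Among the three, the attached carbon of the methoxycarbonyl group carries two oxygens, and those of methyl and ethyl carry none. The aldehyde partner is one and the same in all five.

Can the structures alone say which group helps? The forecaster reasoned that positive charge would build up at C8 and that the group there would decide the barrier. It reasoned that a group feeding electron density into the diene would lower the barrier and that one pulling density out would raise it. The forecaster expected that the methoxy group would give the lowest barrier by a clear margin because its oxygen lone pair would conjugate with C8. The forecaster judged that methyl and ethyl would be weak donors and would come next, close together with methyl below ethyl. It argued that the chloro group would withdraw by induction more than it donated and would stand above the alkyl groups. The forecaster expected that the methoxycarbonyl group would pull electrons into its own carbonyl and would stand highest of all.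

Only barrier heights can test that ranking, and their terms have to be fixed: unless something else is named, barriers are counted from the separated molecules and given in electronic energy, in the gas phase, at ωB97M-V/def2-TZVP//B3LYP-D3(BJ)/def2-SVP. The members are compared by their exo transition states, and the endo ones are left out. The blind forecast that the barriers would rise in the order the methoxy member, the methyl member, the ethyl member, the chloro member and the methoxycarbonyl member holds as far as the calculation tells them apart: in rising order of the barrier in electronic energy above the separated molecules at ωB97M-V/def2-TZVP//B3LYP-D3(BJ)/def2-SVP in the gas phase: the methoxy member, 12.5 kcal/mol; the methyl member, 16.5 kcal/mol, and the ethyl member, 16.7 kcal/mol, about the same; the chloro member, 19.3 kcal/mol; the methoxycarbonyl member, 22.3 kcal/mol.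

How wide is that spread, and does it hang on one method? The five members cover a range of 9.8 kcal/mol between the lowest and the highest value of the barrier in electronic energy above the separated molecules at ωB97M-V/def2-TZVP//B3LYP-D3(BJ)/def2-SVP in the gas phase in the series. The geometry calculation offers a second reading, a range of 9.6 kcal/mol between the lowest and the highest value of the barrier in electronic energy above the separated molecules at B3LYP-D3(BJ)/def2-SVP in the gas phase in the series.

What has to be known next is how the two new bonds stand at the saddle point. Bond order is the measure: by bond order is meant the Wiberg bond order in the IAO basis, at B3LYP-D3(BJ)/def2-SVP. Start with the oxygen end. In rising order of the share of its change in bond order that C8-O1 has made at the transition state: the methoxy member, 22%; the chloro member, 30%, and the methyl member, 31%, and the ethyl member, 32%, and the methoxycarbonyl member, 34%, about the same. What of the other new bond in the methoxy member? C6-C3 has made 54% of its change in bond order at the transition state of the methoxy member, and at the transition state of the methoxy member, C6-C3 is further along than C8-O1. And in the methoxycarbonyl member? C6-C3 has made 59% of its change in bond order at the transition state of the methoxycarbonyl member, and at the transition state of the methoxycarbonyl member, C8-O1 is less advanced than C6-C3. Where do these two saddle points stand on the path? The transition state of the methoxy member is early, and the transition state of the methoxycarbonyl member is central.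

A sceptic also wants distances, read straight from the geometry. In rising order of the length of C6-C3 at the transition state: the methoxycarbonyl member, 1.90 Å; the chloro member, 1.94 Å, and the methoxy member, 1.96 Å, and the methyl member, 1.96 Å, and the ethyl member, 1.97 Å, about the same. At the other new bond the optimised structures have C8-O1 measuring 2.11 Å at the transition state of the methoxycarbonyl member and C8-O1 measuring 2.15 Å at the transition state of the chloro member. The two alkyl members show C8-O1 measuring 2.15 Å at the transition state of the methyl member and C8-O1 measuring 2.14 Å at the transition state of the ethyl member. The methoxy member comes with C8-O1 measuring 2.29 Å at the transition state of the methoxy member.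

Does the barrier go along with the C8-O1 distance at the transition state?

Among the five members, in every pair that differs in both, the lower barrier in electronic energy above the separated molecules at ωB97M-V/def2-TZVP//B3LYP-D3(BJ)/def2-SVP in the gas phase goes with the longer C8-O1 distance at the transition state; in three further pairs the barrier differs though that distance does not.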